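How many ways can these two molecules add to each other, and how high is the barrier on each?

Start with what every path shares. The partners are always `O=C1CC[N+:9](=[CH2:7])[N-:5]1` and `COC[N:1]=[CH2:3]`. In the first, N9 carries the positive charge, N5 the negative one, and C7 is double-bonded to N9, so C7 and N5 are the two ends of the dipole, with N9 as its middle atom. In the second, C3 is double-bonded to N1, and N1 carries the methoxymethyl group. Each path makes two new bonds, one from each end of the dipole to an atom of the imine, and closes a new ring of five atoms. C7-N9 drops to a single bond, and C3-N1 drops to a single bond.

The paths part over which end meets which. One way joins C7 to C3 and N5 to N1: `O=C1CC[N+:9](=[CH2:7])[N-:5]1.COC[N:1]=[CH2:3]>>COC[N:1]1[N:5]2C(=O)CC[N:9]2[CH2:7][CH2:3]1`, ending at `COC[N:1]1[CH2:3][CH2:7][N:9]2CCC(=O)[N:5]21`. With the methoxymethyl group on N1 pointing away from N9, this is the exo carbon to dipole carbon path; with that group on the side of N9, it is the endo carbon to dipole carbon path. For the exo carbon to dipole carbon path and for the endo carbon to dipole carbon path alike: this way round is one of two ways in which these two partners could add; calculation alone does not settle which way such partners take in an experiment. The other way joins C7 to N1 and N5 to C3: `O=C1CC[N+:9](=[CH2:7])[N-:5]1.COC[N:1]=[CH2:3]>>COC[N:1]1[CH2:7][N:9]2CCC(=O)[N:5]2[CH2:3]1`, ending at `COCN1CN2CCC(=O)N2C1`. It too has two forms, named the same way: the endo carbon to dipole nitrogen path and the exo carbon to dipole nitrogen path.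

Two questions stand open. Which pairing of bonds comes with the smaller barrier? And within a pairing, what does exo against endo change?

Now take each path to its transition state. Bond orders are Wiberg bond orders in the IAO basis, at B3LYP-D3(BJ)/def2-SVP. Start at the pairing that joins two carbons: the optimised structure has 1.97 Å for C7-C3 and 2.29 Å for N5-N1 at the transition state of the exo carbon to dipole carbon path, and the two forming bonds have made 39% of their change in bond order on average. Its partner form has 1.88 Å for C7-C3 and 2.47 Å for N5-N1 at the transition state of the endo carbon to dipole carbon path, and the two forming bonds have made 40% of their change in bond order on average. The pairing that joins carbon to nitrogen on both sides comes with 1.97 Å for C7-N1 and 2.13 Å for N5-C3 at the transition state of the endo carbon to dipole nitrogen path, and the two forming bonds have made 39% of their change in bond order on average. Its partner form has 2.01 Å for C7-N1 and 2.09 Å for N5-C3 at the transition state of the exo carbon to dipole nitrogen path, and the two forming bonds have made 42% of their change in bond order on average.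

How high does each of these saddle points stand above the two partners? The level here is ωB97M-V/def2-TZVP//B3LYP-D3(BJ)/def2-SVP in the gas phase and the kind of energy electronic energy, save where another is named; a barrier is measured from the separated molecules. Set side by side, in rising order of the barrier in electronic energy above the separated molecules at ωB97M-V/def2-TZVP//B3LYP-D3(BJ)/def2-SVP in the gas phase: the endo carbon to dipole nitrogen path, 4.0 kcal/mol; the exo carbon to dipole nitrogen path, 7.5 kcal/mol; the exo carbon to dipole carbon path, 13.6 kcal/mol; the endo carbon to dipole carbon path, 15.0 kcal/mol. Within the pairing that joins carbon to nitrogen, the barrier in electronic energy above the separated molecules at ωB97M-V/def2-TZVP//B3LYP-D3(BJ)/def2-SVP in the gas phase of the endo carbon to dipole nitrogen path lies 3.5 kcal/mol below that of the exo carbon to dipole nitrogen path. For this pair, the endo carbon to dipole nitrogen path is favoured over the exo carbon to dipole nitrogen path, of the paths computed.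

What sets the transition states apart? Begin with the balance between the two forming bonds: in rising order of the synchronicity at the transition state: the endo carbon to dipole carbon path, 0.59; the exo carbon to dipole carbon path, 0.66; the endo carbon to dipole nitrogen path, 0.88; the exo carbon to dipole nitrogen path, 0.96. Which bond has come further? C7-C3 is further along than N5-N1 at the transition state of the exo carbon to dipole carbon path, and at the transition state of the endo carbon to dipole carbon path, C7-C3 is further along than N5-N1. C7-N1 and N5-C3 are about equally far along at the transition state of the exo carbon to dipole nitrogen path. Where does each saddle point stand along its path? The transition state of the exo carbon to dipole carbon path is early, and the transition state of the endo carbon to dipole carbon path is early. The transition state of the endo carbon to dipole nitrogen path is early, while the transition state of the exo carbon to dipole nitrogen path is central.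

Now the reaction energies. In rising order of the reaction energy in electronic energy between the separate, relaxed molecules of the two sides at ωB97M-V/def2-TZVP//B3LYP-D3(BJ)/def2-SVP in the gas phase: the endo carbon to dipole nitrogen path, -37.3 kcal/mol, and the exo carbon to dipole nitrogen path, -37.3 kcal/mol, about the same; the exo carbon to dipole carbon path, -22.3 kcal/mol; the endo carbon to dipole carbon path, -21.2 kcal/mol. Does the reaction energy go along with the barrier here? Among the four paths, in every pair that differs in both, the lower barrier in electronic energy above the separated molecules at ωB97M-V/def2-TZVP//B3LYP-D3(BJ)/def2-SVP in the gas phase goes with the lower reaction energy between the separate, relaxed molecules of the two sides; in one further pair the barrier differs though the reaction energy does not.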